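`CC(C)(c1cccc(Cl)c1)[C:6]#[CH:3].C[S:9][OH:7]>>CC(C)(c1cccc(Cl)c1)/[CH:6]=[CH:3]/[S@:9](C)=[O:7]`

`CC(C)(C1OCCO1)[C:6]#[CH:3].C[S:9][OH:7]>>CC(C)(C1OCCO1)/[CH:6]=[CH:3]/[S@:9](C)=[O:7]`

The pair shown is made of two reactions of a single class: from left to right as drawn, a syn addition of a sulfenic acid to an alkyne over five centres, giving the vinyl sulfoxide each time.

The single change between the two structures is one group: the 3-chlorophenyl member bears a 3-chlorophenyl ring where the 1,3-dioxolan-2-yl member bears a 1,3-dioxolan-2-yl ring. On the left-hand side of each reaction stand two separate molecules, a terminal alkyne and the sulfenic acid. In the alkyne, a triple bond joins C6 to C3, and C3 is the terminal carbon, with a hydrogen of its own. In the acid, S9 carries a methyl group and O7, and O7 carries H7. On the right-hand side of each reaction stands one molecule, the vinyl sulfoxide. Two bonds form and one breaks, the same in both members. C6-H7 forms, placing H7 on C6. C3-S9 forms, joining the sulfur to the terminal carbon. O7-H7 breaks, leaving O7 with no hydrogen. The C6-C3 link, triple on the left, is drawn double on the right, and the sulfur-oxygen bond, single on the left, is drawn double on the right. The changed group stands on neither C6 nor C3. On both sides of each reaction it sits on the saturated carbon attached to C6, with that carbon between it and C6, and none of its own bonds changes.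

Neither the level nor the medium changes: each number is a reaction energy at B3LYP-D3(BJ)/def2-SVP in the gas phase; for both members the reaction energy is taken between the separate, relaxed molecules of the two sides, right-hand side less left-hand side; lower means further towards the negative; at 1.0 kcal/mol or less apart, two reaction energies are too close to call; the same structures, optimised at B3LYP-D3(BJ)/def2-SVP, are used for both kinds of energy, and the harmonic frequencies come from that level; in the free energies the temperature is 298.15 K and each molecule is an ideal gas at 1 atm; where two molecules become one, the free motion of two is traded for vibration in one, and the entropy so lost puts the reaction energy in free energy above the electronic one.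

In electronic energy the reaction energy of the 3-chlorophenyl member is -26.5 kcal/mol and that of the 1,3-dioxolan-2-yl member -28.2 kcal/mol; the 1,3-dioxolan-2-yl member's reaction energy is the lower of the two, by 1.7 kcal/mol.

The 3-chlorophenyl member has a reaction energy of -11.0 kcal/mol in free energy, the 1,3-dioxolan-2-yl member one of -12.2 kcal/mol: a difference of 1.2 kcal/mol, and the 1,3-dioxolan-2-yl member lies lower.

The difference, the 1,3-dioxolan-2-yl member's reaction energy less the 3-chlorophenyl member's, is itself a reaction energy: that of a formal exchange, the 1,3-dioxolan-2-yl member's reaction run forwards and the 3-chlorophenyl member's run backwards.

From electronic energy to free energy, +15.5 kcal/mol is the shift of the 3-chlorophenyl member's reaction energy and +16.0 kcal/mol that of the 1,3-dioxolan-2-yl member's; the difference was -1.7 kcal/mol and becomes -1.2 kcal/mol: a change of 0.5 kcal/mol.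

In this class, where 217 pairs of 172 reactions are counted, one reaction energy shifts by 14.9 kcal/mol and a pair's difference by 0.4 kcal/mol (median sizes); in eight pairs out of ten the difference changes by 0.8 kcal/mol at most; a lower member can be named in electronic energy in 144 pairs: in free energy the same member is lower in 135, the other in none, and the call is too close in 9; this pair is part of that count.

Looking ahead to the next pair of this class, the difference in electronic energy serves as the estimate in free energy, to within 0.8 kcal/mol eight times out of ten; the ranking is kept in 135 of 144 ranked pairs; single reaction energies are shifted at least twice as much, 14.9 kcal/mol against 0.4 kcal/mol in the median; what is measured is the change of the kind of energy, not the error of the harmonic treatment.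

This pair's own difference changes by 0.5 kcal/mol between the two settings, within the rule's 0.8 kcal/mol; the 1,3-dioxolan-2-yl member stays the lower member, in electronic energy and in free energy.

How often such an estimate holds was counted on some computed cases of the class; for further cases it may hold less often.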